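How far does the barrier of this nitrone-alkyne addition move when the methyl group on the alkyne is swapped for a trifluoromethyl group?

Let us begin with the drawing, and leave energies aside for a moment: `CC/[N+:8]([O-:7])=[CH:6]/c1ccccc1.FC(F)(F)[C:9]#[CH:4]>>CC[N:8]1[O:7][C:9](C(F)(F)F)=[CH:4][C@@H:6]1c1ccccc1`. On the left stands the nitrone, `CC/[N+:8]([O-:7])=[CH:6]/c1ccccc1`, with an ethyl group on N8 and a phenyl group on C6. The alkyne carbon C4 carries a hydrogen, and C9 carries the trifluoromethyl group. In the methyl member the alkyne is `[CH:4]#[C:9]C`, with a methyl group on C9. That group is the one change between the two reactions, and it sits directly on a reacting atom. Two bonds form: C6-C4 at one end of the alkyne and O7-C9 at the other. In the same drawing C6-N8 drops to a single bond, and C4-C9 drops from a triple to a double bond. The product ring holds five atoms: N8, O7, C9, C4 and C6.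

What would one expect from these structures alone? The forecaster reasoned that the trifluoromethyl group would lower the empty orbitals of the alkyne and narrow their gap to the filled orbital of the nitrone. It reasoned that the methyl group would raise those orbitals and leave a wider gap. The forecaster expected the trifluoromethyl member to have the lower barrier. It guessed a definite size for the difference between the two barriers.

The level is ωB97M-V/def2-TZVP//B3LYP-D3(BJ)/def2-SVP in the gas phase, the energies are given in electronic energy and a barrier is counted from the separated molecules, unless something else is named. The blind forecast that the trifluoromethyl member would have the lower barrier holds: the barrier in electronic energy above the separated molecules at ωB97M-V/def2-TZVP//B3LYP-D3(BJ)/def2-SVP in the gas phase for the trifluoromethyl member, 11.8 kcal/mol, is lower than that for the methyl member, 17.5 kcal/mol. In the calculation, the barrier in electronic energy above the separated molecules at ωB97M-V/def2-TZVP//B3LYP-D3(BJ)/def2-SVP in the gas phase of the trifluoromethyl member lies 5.7 kcal/mol below that of the methyl member. On the size of that gap, the blind forecast of 4.0 kcal/mol for the gap by which the trifluoromethyl member would lie below the other, both barriers taken in electronic energy above the separated molecules at ωB97M-V/def2-TZVP//B3LYP-D3(BJ)/def2-SVP in the gas phase, came out 1.7 kcal/mol too small, which counts as a hit. For comparison, the barrier in electronic energy above the separated molecules at B3LYP-D3(BJ)/def2-SVP in the gas phase for the trifluoromethyl member, 7.3 kcal/mol, is lower than that for the methyl member, 13.5 kcal/mol.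

Now let us open up the transition state of each member and walk through it atom by atom. By bond order is meant the Wiberg bond order in the IAO basis, by charge the IAO charge, at B3LYP-D3(BJ)/def2-SVP. To place the two on the path, the transition state is early in both members. The two members are about the same in the mean share of their change in bond order that the two forming bonds have made and the charge on C6, all at the transition state. Give your attention now to what differs, beginning at the carbon that bears the changed group. At C9, the charge on C9 at the transition state of the trifluoromethyl member, -0.04 e, is more negative than that at the transition state of the methyl member, 0.05 e. Moving along the alkyne to C4, the charge on C4 at the transition state of the trifluoromethyl member, -0.22 e, is more positive than that at the transition state of the methyl member, -0.28 e. Then comes the evenness of the two new bonds: the synchronicity at the transition state of the methyl member, 0.90, is smaller than that at the transition state of the trifluoromethyl member, 0.97. The step ends in the ring drawn at the start, and there the reaction energy in electronic energy between the separate, relaxed molecules of the two sides at ωB97M-V/def2-TZVP//B3LYP-D3(BJ)/def2-SVP in the gas phase for the methyl member, -46.7 kcal/mol, is higher than that for the trifluoromethyl member, -50.2 kcal/mol.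

One atom remains, the oxygen O7 that closes onto C9. For O7, the charge on O7 at the transition state of the methyl member, -0.44 e, is more negative than that at the transition state of the trifluoromethyl member, -0.40 e. Does the charge on O7 go along with the barrier here?

In this pair the lower barrier in electronic energy above the separated molecules at ωB97M-V/def2-TZVP//B3LYP-D3(BJ)/def2-SVP in the gas phase goes with the less negative charge on O7 at the transition state.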